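Which bonds have to be made and broken here, in `C=CC[N+:9](=[CH2:7])[O-:3].N#CC[CH:2]=[CH2:6]>>C=CC[N:9]1[CH2:7][C@@H:2](CC#N)[CH2:6][O:3]1`? As drawn, from left to right, this step is a 1,3-dipolar cycloaddition of a nitrone to an alkene. Two bonds form: C7-C2 and O3-C6. And the two double bonds at those atoms? C7-N9 drops to a single bond, and C2-C6 drops to a single bond.

Now look at each partner in turn. On the left you have the nitrone. Its nitrogen, N9, carries a formal plus charge and three substituents: the double bond to C7, the oxygen O3 with its formal minus charge, and an allyl group. What does C7 bear? Two hydrogens, so it is a methylene end. On the right you have a terminal alkene. C6 is its methylene end, with two hydrogens. C2 is the other alkene carbon, with one hydrogen and a cyanomethyl group, a methylene that carries the cyano group.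

Which ends meet? The carbon of the nitrone, C7, bonds to the substituted alkene carbon, C2, and the oxygen, O3, bonds to the unsubstituted end, C6. The allyl group on N9 has a carbon-carbon double bond of its own, and the drawing leaves that bond and the cyano group untouched. At the saddle point the reacting atoms form a ring of five atoms, and the shape is exo.

The product has a new five-membered ring made up of one nitrogen, one oxygen and three carbons. Both formal charges are gone: N9 is neutral and bears its allyl group, and C2 bears its hydrogen and cyanomethyl group as a drawn stereocentre.

Geometries from B3LYP-D3(BJ)/def2-SVP; on them electronic energies in the gas phase, barriers from the separated molecules. Between B3LYP-D3(BJ)/def2-SVP and B3LYP-D3(BJ)/def2-TZVP this step's barrier moves by +4.4 kcal/mol: from 6.9 kcal/mol to 11.3 kcal/mol. The 299 steps of its class computed alike show +5.5 kcal/mol in the median for that change, eight of ten between +4.3 kcal/mol and +6.6 kcal/mol: this step lies inside that span. A next step of this class computed alike: its barrier at B3LYP-D3(BJ)/def2-SVP plus the class's median, give or take 1.2 kcal/mol, is what to expect at B3LYP-D3(BJ)/def2-TZVP: it held in eight of ten or more of these steps. Tried on this step: 12.4 kcal/mol expected, 11.3 kcal/mol found at B3LYP-D3(BJ)/def2-TZVP: off by 1.1 kcal/mol, inside the allowance.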